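`C[C@:6]1([C:3]#[N:8])[O:1][CH2:9]1`

On seeing the two structures, the forecaster thought of a migration: the methylene carbon C9 would travel from the quaternary carbon C6 to the nitrogen N8 at the end of the cyano group. Let us put the drawings on the board so that we all look at the same thing. The reactant is `C[C@:6]1([C:3]#[N:8])[O:1][CH2:9]1`, a three-membered ring of C6, O1 and C9, with a methyl group and the cyano group C3-N8 both on C6. The product is `C[C:6]1=[C:3]=[N:8][CH2:9][O:1]1`, a five-membered ring that runs through C6, C3, N8, C9 and O1. O1 stays bonded to C6 and to C9 on both sides. What changes as drawn is this: C6-C9 breaks, and C9-N8 forms.

Now the reasoning from the structures alone. The forecaster reasoned that opening the small ring would push the step forward, and that the cyano group would steady whatever character gathers on C6 while the carbon-carbon bond stretches. Against that, it reasoned that the triple bond of the nitrile would have to be given up, and that the cumulated double bonds would be uncomfortable when bent into a five-membered ring. The forecaster therefore expected a product above the reactant in energy and a costly climb. On the geometry, the forecaster pictured C9 swinging round to the remote end of a linear cyano group, so that both partial bonds should be stretched at the top, with the breaking bond expected to be the longer of the two. The forecaster argued that the new bond would have to develop a good deal before the product ring could give anything back, so the transition state should lie late.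

Let us now walk through the calculation, geometry before energy. The reacting atoms C6, C3, N8 and C9 form a ring of four atoms at the transition state. We begin with the bond that is being made. The optimised saddle point has C9-N8 measuring 1.92 Å at the transition state, on the way to C9-N8 measuring 1.40 Å at the product end of the path. For this distance, the blind forecast of 2.02 Å for C9-N8 at the transition state is 0.10 Å longer than the calculated value and counts as a hit.

We turn to the bond of the old ring. It starts as C6-C9 measuring 1.48 Å at the reactant end of the path, and the saddle point shows C6-C9 measuring 1.88 Å at the transition state. The forecast of 2.20 Å for C6-C9 is 0.32 Å longer than the calculated value.

Lengths tell us where the atoms are; for how much bonding is left we need bond orders. A word on definitions, once: the charges are IAO charges and the bond orders are of Wiberg's kind, in the IAO basis, at B3LYP-D3(BJ)/def2-SVP. In those terms we find C6-C9 with a bond order of 0.32 at the transition state and C9-N8 with a bond order of 0.44. Set against the two ends of the path, C6-C9 has covered 67% of the way to its product bond order, while C9-N8 has covered 37% of the way to its product bond order. As for the sequence, along the path C6-C9 changes before C9-N8, and the path runs in one stage. The nitrile is involved as well, with C3-N8 with a bond order of 1.94 at the transition state. The charge on the quaternary carbon goes from 0.18 e on C6 at the reactant end of the path to 0.34 e on C6 at the transition state.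

Where on the path does the saddle point stand? In the calculation, on average the two forming and breaking bonds stand at 52% of their change in bond order. On that question of position, the blind forecast that the transition state would be late does not hold: the saddle point is central.

That leaves the energies, and the convention comes before them: unless something else is named, an energy here is an electronic energy at M06-2X/def2-TZVP on geometries from B3LYP-D3(BJ)/def2-SVP in the gas phase, and a barrier is counted from the minimum at the reactant end of the path. Between the two minima the computed path has a 51.4 kcal/mol reaction energy in electronic energy between the minima at the two ends of the path at M06-2X/def2-TZVP//B3LYP-D3(BJ)/def2-SVP in the gas phase. The climb to the four-atom saddle point comes out as a 95.6 kcal/mol barrier in electronic energy above the minimum at the reactant end of the path at M06-2X/def2-TZVP//B3LYP-D3(BJ)/def2-SVP in the gas phase. Here the blind forecast of 55.0 kcal/mol for the barrier in electronic energy above the minimum at the reactant end of the path at M06-2X/def2-TZVP//B3LYP-D3(BJ)/def2-SVP in the gas phase lies 40.6 kcal/mol under the calculated value.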